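Before any barrier is quoted, what has to happen to the atoms? In `C=C(C[CH:4]=[CH2:3])[CH:5]([OH:7])[OH:6]` two bonds are made and two are given up. C3-H6 forms and C4-O7 forms; O6-H6 breaks and C5-O7 breaks. C5 carries two hydroxyl groups in the reactant, O6 with H6 and O7. C4 and C3 are the two carbons of the terminal alkene at the end of the allyl arm. As the hydroxyl oxygen O7 leaves C5 for C4, and H6 leaves O6 for C3, C5-O6 rises to a double bond and C4-C3 drops to a single bond. What remains is `C=C(C[CH:4]([OH:7])[CH3:3])[CH:5]=[O:6]`, an aldehyde at C5 and a secondary alcohol at C4 beside a new methyl group at C3.

What shape does the saddle point take? The reacting atoms C3, C4, O7, C5, O6 and H6 form a ring of six atoms there. The geometry of that saddle point, and of the minima on both sides, was optimised at B3LYP-D3(BJ)/def2-SVP in the gas phase.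

A sceptic now has two questions. How high is the climb when four bonds are rearranged in the same step? And how far does the answer depend on the level that is asked? A convention has to be fixed before either can be taken up: energies are given in electronic energy at B3LYP-D3(BJ)/def2-SVP in the gas phase, unless something else is named, and a barrier is counted from the minimum at the reactant end of the path.

At the geometry's own level, the climb is a barrier in electronic energy above the minimum at the reactant end of the path at B3LYP-D3(BJ)/def2-SVP in the gas phase that comes to 52.1 kcal/mol. Where does the product end lie? The same calculation has a reaction energy in electronic energy between the minima at the two ends of the path at B3LYP-D3(BJ)/def2-SVP in the gas phase that comes to -10.5 kcal/mol.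

What does the same level say with its dispersion term left out? A single point yields a barrier in electronic energy above the minimum at the reactant end of the path at B3LYP/def2-SVP//B3LYP-D3(BJ)/def2-SVP in the gas phase that comes to 53.1 kcal/mol. For the two ends of the path it yields a reaction energy in electronic energy between the minima at the two ends of the path at B3LYP/def2-SVP//B3LYP-D3(BJ)/def2-SVP in the gas phase that comes to -10.8 kcal/mol.

Next in line are the two levels with the triple-zeta basis set. What does each make of the same saddle point? One of them returns a barrier in electronic energy above the minimum at the reactant end of the path at M06-2X/def2-TZVP//B3LYP-D3(BJ)/def2-SVP in the gas phase that comes to 60.6 kcal/mol. As for the shift, going from B3LYP-D3(BJ)/def2-SVP to M06-2X/def2-TZVP//B3LYP-D3(BJ)/def2-SVP, in electronic energy in the gas phase, raises the barrier, counted from the minimum at the reactant end of the path, by 8.5 kcal/mol. Its account of the ends of the path is a reaction energy in electronic energy between the minima at the two ends of the path at M06-2X/def2-TZVP//B3LYP-D3(BJ)/def2-SVP in the gas phase that comes to -6.5 kcal/mol.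

The remaining level has a barrier in electronic energy above the minimum at the reactant end of the path at ωB97M-V/def2-TZVP//B3LYP-D3(BJ)/def2-SVP in the gas phase that comes to 56.5 kcal/mol, and for the ends of the path a reaction energy in electronic energy between the minima at the two ends of the path at ωB97M-V/def2-TZVP//B3LYP-D3(BJ)/def2-SVP in the gas phase that comes to -7.9 kcal/mol. Against the starting level, going from B3LYP-D3(BJ)/def2-SVP to ωB97M-V/def2-TZVP//B3LYP-D3(BJ)/def2-SVP, in electronic energy in the gas phase, raises the barrier, counted from the minimum at the reactant end of the path, by 4.4 kcal/mol.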